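Two molecules meet here. In `CO[c:9]1o[cH:7][cH:3][cH:8]1` a five-membered ring carries a methoxy group on C9; C9 is bonded to the ring oxygen, and the other carbon bonded to that oxygen is C7, which bears a hydrogen. C8 and C3 complete the ring between them. In `FC(F)C[CH:6]=[O:5]` the carbonyl carbon C6 bears one hydrogen and a difluoroethyl chain, and O5 is its oxygen. One methylene group separates C6 from the carbon that bears the two fluorine atoms.

C9 and C7 must each take one end of the carbonyl, and there are two ways to pair them. In the ortho connectivity C9-C6 forms and C7-O5 closes, as drawn in `CO[c:9]1o[cH:7][cH:3][cH:8]1.FC(F)C[CH:6]=[O:5]>>CO[C@:9]12O[C@H:7]([CH:3]=[CH:8]1)[O:5][C@H:6]2CC(F)F`. In the meta connectivity C7-C6 forms and C9-O5 closes, as drawn in `CO[c:9]1o[cH:7][cH:3][cH:8]1.FC(F)C[CH:6]=[O:5]>>CO[C@@:9]12O[C@@H:7]([CH:3]=[CH:8]1)[C@H:6](CC(F)F)[O:5]2`. Either way the two new bonds bridge the ring, C6-O5 drops to a single bond, and C8-C3 rises to a double bond. Each connectivity comes in an exo and an endo form, which share their bonds and give different stereoisomers: `CO[C@]12C=C[C@H](O[C@H]1CC(F)F)O2` and `CO[C@]12C=C[C@H](O[C@@H]1CC(F)F)O2` on the ortho side, `CO[C@]12C=C[C@H](O1)[C@H](CC(F)F)O2` and `CO[C@@]12C=C[C@@H](O1)[C@H](CC(F)F)O2` on the meta side. At each transition state the reacting atoms form a ring of six atoms.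

From these structures the forecaster reasoned that the methoxy group on C9 would push electron density through the ring onto C7. It reasoned that C6 would be the electrophilic end of the carbonyl and that C7 and C6 would be the natural pair. The forecaster expected that both meta paths would therefore lie beneath both ortho paths. The forecaster thought that the difluoroethyl chain would meet repulsion from the ring and the methoxy group in the endo arrangement, and that exo should lie beneath endo in each connectivity.

What follows is electronic energy at ωB97M-V/def2-TZVP on geometries from B3LYP-D3(BJ)/def2-SVP in the gas phase, with each barrier counted from the separated molecules, wherever nothing else is named. Now the four barriers. The blind forecast that the barriers would rise in the order the exo meta path, the endo meta path, the exo ortho path and the endo ortho path does not hold: in rising order of the barrier in electronic energy above the separated molecules at ωB97M-V/def2-TZVP//B3LYP-D3(BJ)/def2-SVP in the gas phase: the endo meta path, 12.7 kcal/mol; the exo meta path, 14.0 kcal/mol; the endo ortho path, 22.9 kcal/mol; the exo ortho path, 24.6 kcal/mol.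

The next question is how each transition state is built. Bond orders are Wiberg bond orders in the IAO basis and charges are IAO charges, at B3LYP-D3(BJ)/def2-SVP. The transition state is central in all four paths.

Take the ortho connectivity in its exo form. The two forming bonds have made 49% of their change in bond order on average at the transition state of the exo ortho path, and C9-C6 is further along than C7-O5 at the transition state of the exo ortho path. The exo form of the meta connectivity pairs the atoms the other way round. The two forming bonds have made 47% of their change in bond order on average at the transition state of the exo meta path, and at the transition state of the exo meta path, C7-C6 is further along than C9-O5. The endo forms come next, with the ortho connectivity again. The two forming bonds have made 49% of their change in bond order on average at the transition state of the endo ortho path, and C9-C6 is further along than C7-O5 at the transition state of the endo ortho path. The endo meta path remains. The two forming bonds have made 46% of their change in bond order on average at the transition state of the endo meta path, and at the transition state of the endo meta path, C7-C6 is further along than C9-O5.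

Within the meta connectivity the exo and endo forms stand side by side. The endo meta path is favoured over the exo meta path, of the paths computed, and the barrier in electronic energy above the separated molecules at ωB97M-V/def2-TZVP//B3LYP-D3(BJ)/def2-SVP in the gas phase of the endo meta path lies 1.3 kcal/mol below that of the exo meta path. The same barriers also set the two connectivities side by side. The barrier in electronic energy above the separated molecules at ωB97M-V/def2-TZVP//B3LYP-D3(BJ)/def2-SVP in the gas phase of the endo meta path lies 10.2 kcal/mol below that of the endo ortho path. The exo ortho path gives the remaining comparison. The barrier in electronic energy above the separated molecules at ωB97M-V/def2-TZVP//B3LYP-D3(BJ)/def2-SVP in the gas phase of the exo ortho path lies 11.9 kcal/mol above that of the endo meta path.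

How evenly do the two forming bonds advance in each path? In rising order of the synchronicity at the transition state: the endo meta path, 0.57, and the exo meta path, 0.58, about the same; the exo ortho path, 0.77, and the endo ortho path, 0.78, about the same.

Now the charge on the carbonyl oxygen. In rising order of the charge on O5 at the transition state: the endo meta path, -0.57 e, and the exo meta path, -0.57 e, about the same; the exo ortho path, -0.50 e, and the endo ortho path, -0.49 e, about the same.

Does the charge on O5 go along with the barrier here?

Among the four paths, in every pair that differs in both, the lower barrier in electronic energy above the separated molecules at ωB97M-V/def2-TZVP//B3LYP-D3(BJ)/def2-SVP in the gas phase goes with the more negative charge on O5 at the transition state; in two further pairs the barrier differs though that charge does not.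

Now the reaction energies of the four paths. In rising order of the reaction energy in electronic energy between the separate, relaxed molecules of the two sides at ωB97M-V/def2-TZVP//B3LYP-D3(BJ)/def2-SVP in the gas phase: the endo meta path, -8.2 kcal/mol, and the exo meta path, -7.9 kcal/mol, about the same; the exo ortho path, -4.8 kcal/mol, and the endo ortho path, -3.8 kcal/mol, about the same.

Does the reaction energy go along with the barrier here?

Among the four paths, in every pair that differs in both, the lower barrier in electronic energy above the separated molecules at ωB97M-V/def2-TZVP//B3LYP-D3(BJ)/def2-SVP in the gas phase goes with the lower reaction energy between the separate, relaxed molecules of the two sides; in two further pairs the barrier differs though the reaction energy does not.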